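On seeing the two structures, the forecaster thought of one hydrogen atom and the route it must travel. The reaction as drawn is `C/[CH:1]=[C:6](/N)[CH:8]=O>>C[CH2:1][C:6](N)=[C:8]=O`. H8 starts on C8, the carbon of the formyl group, and ends on C1, the carbon that carries the methyl group. C6 stands between these two carbons and bears the amino group. C8-H8 breaks and C1-H8 forms. C6-C1 drops to a single bond, C6-C8 rises to a double bond, and the product is a ketene with C8 at its centre. The reacting atoms C1, C6, C8 and H8 form a ring of four atoms at the transition state.

The forecaster reasoned that the hydrogen would have to cross over C6 in a single shift within one molecule. The forecaster argued that such a shift would have no favourable orbital pathway. It reasoned that hydrogen shifts of this kind would rank among the most costly migrations in one molecule. The substituents were not expected to help much. The forecaster reasoned that the amino group would stabilise the reactant through conjugation with the carbonyl group (a mistake, since the nitrogen lone pair delocalises onto C1 and not into the carbonyl group), and that the ketene would partly lose this supposed stabilisation. It reasoned that this loss would make the step uphill and push the barrier upward. The methyl group on C1 was expected to have only a small effect. No special acidity or hydride character of H8 was expected to ease the shift; it would simply have to be torn away. The hydrogen should stand roughly midway between the two carbons at the transition state. The forecaster reasoned that an uphill step would leave C8-H8 slightly shorter than C1-H8 at that point, but this reasoning mistakenly reverses Hammond's postulate, by which an uphill step favours a longer breaking bond and a shorter forming bond. The forecaster concluded that the transition state would be central.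

For the energies of this step, unless something else is named, an energy here is an electronic energy at ωB97M-V/def2-TZVP on geometries from B3LYP-D3(BJ)/def2-SVP in the gas phase, and a barrier is counted from the minimum at the reactant end of the path. The calculation gives a 70.5 kcal/mol barrier in electronic energy above the minimum at the reactant end of the path at ωB97M-V/def2-TZVP//B3LYP-D3(BJ)/def2-SVP in the gas phase. The blind forecast of 68.0 kcal/mol for the barrier in electronic energy above the minimum at the reactant end of the path at ωB97M-V/def2-TZVP//B3LYP-D3(BJ)/def2-SVP in the gas phase lies 2.5 kcal/mol under the calculated value. The step also comes with a reaction energy in electronic energy between the minima at the two ends of the path at ωB97M-V/def2-TZVP//B3LYP-D3(BJ)/def2-SVP in the gas phase that comes to 10.2 kcal/mol.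

Along the path the bonds change in one stage, and along the path C8-H8 and C1-H8 change together. The saddle point between the two ends has a single imaginary frequency of 1614i cm-1. Of the stretching of the two forming and breaking bonds in the imaginary mode, C1-H8 makes up 53%. The bond on the formyl carbon opens the path with C8-H8 measuring 1.11 Å at the reactant end of the path and arrives at C8-H8 measuring 1.42 Å at the transition state. The forecast of 1.38 Å for C8-H8 is 0.04 Å shorter than the calculated value and counts as a hit. The bond to the receiving carbon appears in the optimised structure with C1-H8 measuring 1.50 Å. The forecast of 1.43 Å for C1-H8 is 0.07 Å shorter than the calculated value and counts as a hit. The path closes with C1-H8 measuring 1.10 Å at the product end of the path.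

For the electronic picture, by bond order is meant the Wiberg bond order in the IAO basis, by charge the IAO charge, at B3LYP-D3(BJ)/def2-SVP. Around the hydrogen the saddle point shows a C1-H8 bond order of 0.41 at the transition state and a C8-H8 bond order of 0.45. The carbon frame shows a C6-C8 bond order of 1.32 and a C6-C1 bond order of 1.22. The migrating hydrogen carries 0.09 e on H8 at the reactant end of the path and 0.07 e on H8 at the transition state. As for progress, C1-H8 has made 43% of its change in bond order, and C8-H8 has made 51% of its change in bond order. On average the two forming and breaking bonds stand at 47% of their change in bond order, with a synchronicity of 0.92 at the transition state. On the look of this structure, the blind forecast that the transition state would be central holds: this is a central transition state.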